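Student: Which bonds change when this sulfonium ylide comes apart, and what molecules come out of it?

Tutor: Begin with the drawing and the groups on the reacting atoms: `COC(=O)C[CH-:8][S@@+:5](C)[C:6](C)(C)[CH3:1]>>COC(=O)C[CH2:8][S:5]C.C[C:6](C)=[CH2:1]`. One molecule stands on the left. S5 bears the formal positive charge and holds three carbons: a methyl group, the ylide carbon C8 and C6. C8 bears the formal negative charge, one hydrogen and a methylene group, and that methylene group leads to the methyl ester. C6 holds three methyl groups; C1 is one of them, with H1 among its hydrogens. The step drawn here, read from left to right, is an alpha',beta elimination of a free sulfonium ylide over five centres, the ylide carbon taking the beta hydrogen, giving an alkene and a sulfide.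

Two neutral molecules stand on the right. The first is the sulfide `COC(=O)C[CH2:8][S:5]C`, where C8 is a methylene group with the former H1 as one of its two hydrogens. The second is the alkene `[CH2:1]=[C:6](C)C`, with C1 as its methylene end and C6 as the carbon bearing the two remaining methyl groups. H1 passes from C1 to C8: H1-C8 is the new bond, and H1-C1 is lost. C6-S5 breaks, leaving C6 with no bond to sulfur. C1-C6 rises to a double bond.

By reaction energy is meant the difference between the separate, relaxed molecules of the two sides; one set of geometries, optimised at B3LYP-D3(BJ)/def2-SVP, serves both levels; the comparison is of electronic energies in the gas phase. From B3LYP/def2-SVP to B3LYP-D3(BJ)/def2-SVP this step's reaction energy goes from -38.3 kcal/mol to -29.9 kcal/mol: the reaction energy shifts by +8.4 kcal/mol. For this class (62 counted steps), the shift has its median at +7.5 kcal/mol; +5.4 kcal/mol to +10.6 kcal/mol holds eight of ten; this step is among those counted and lies inside that span. As to a further step of the class, its reaction energy at B3LYP/def2-SVP plus 7.5 kcal/mol stands for the one at B3LYP-D3(BJ)/def2-SVP, allowing 3.1 kcal/mol, that span's farthest reach from its median; the margin is on the shift between the two levels alone, not on how accurate either level is. This step by the rule: -38.3 kcal/mol plus 7.5 kcal/mol comes to -30.8 kcal/mol; the value computed at B3LYP-D3(BJ)/def2-SVP is -29.9 kcal/mol, a gap of 0.9 kcal/mol, inside the margin; taken over unchanged, the value at B3LYP/def2-SVP would lie 8.4 kcal/mol from the one at B3LYP-D3(BJ)/def2-SVP.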